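How far has the one breaking bond of this little ring stretched by the time the saddle point is reached? We put the step on the board: `N#CC[C@@H:3]1[CH:2]=[CH:7][O:6]1>>N#CC/[CH:3]=[CH:2]/[CH:7]=[O:6]`. The step drawn here, read from left to right, is a four-electron ring opening of a 2H-oxete.

Let us read the left side. The ring has four atoms: O6, C7, C2 and C3. C3 is the saturated ring carbon, and it carries one hydrogen and a methylene group. The cyano group stands on that methylene. C2 and C7 share the ring double bond, and O6 links C7 to C3.

Now the right side. The chain is open, and O6 is the oxygen of an aldehyde on C7. One bond breaks, O6-C3, and none forms. O6-C7 rises to a double bond, C2-C3 rises to a double bond, and C7-C2 drops to a single bond. What does the saddle point between these two structures look like, and what does it cost to get there?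

We take the ring bond. The calculation has O6-C3 measuring 1.47 Å at the reactant end of the path. At the saddle point we find O6-C3 measuring 1.95 Å at the transition state.

How far has each bond come? A word on terms: the charges are IAO charges and the bond orders are of Wiberg's kind, in the IAO basis, at B3LYP-D3(BJ)/def2-SVP. The breaking bond appears as O6-C3 with a bond order of 0.54 at the transition state, and O6-C3 has made 44% of its change in bond order. The three bonds of changing order show O6-C7 with a bond order of 1.38, C2-C3 with a bond order of 1.26 and C7-C2 with a bond order of 1.51.

Where does this point lie between the two ends? The saddle point is central, and the path runs in one stage.

Does the oxygen take up charge as its bond to the ring carbon opens? For the oxygen we read O6 with a charge of -0.37 e at the reactant end of the path and O6 with a charge of -0.42 e at the transition state. For the carbon we read C3 with a charge of 0.12 e at the reactant end of the path and C3 with a charge of 0.10 e at the transition state.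

How high is the climb? For the energies, unless something else is named, an energy here is a free energy (harmonic, 1 M) at ωB97X-D/def2-TZVP on geometries from B3LYP-D3(BJ)/def2-SVP in the gas phase, and a barrier is counted from the reactant at its lowest located minimum. The ring has to pass a barrier of 26.2 kcal/mol in free energy (harmonic, 1 M) above the reactant at its lowest located minimum at ωB97X-D/def2-TZVP//B3LYP-D3(BJ)/def2-SVP in the gas phase.

And where does the step end? The open chain finishes with a reaction energy of -25.4 kcal/mol in free energy (harmonic, 1 M) between the separate, relaxed molecules of the two sides at ωB97X-D/def2-TZVP//B3LYP-D3(BJ)/def2-SVP in the gas phase.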